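`c1n[cH:9][n:3][n:8][cH:5]1.CO[C:7]#[CH:1]`

Two bonds have to be made, C5-C7 and C9-C1, and two have to be broken, C5-N8 and N3-C9, in `c1n[cH:9][n:3][n:8][cH:5]1.CO[C:7]#[CH:1]>>CO[c:7]1[cH:5]cn[cH:9][cH:1]1.[N:8]#[N:3]`. The ring `c1[cH:5][n:8][n:3][cH:9]n1` has six atoms, three of them nitrogen. N8 and N3 stand side by side in it, with C5 bonded to N8 and C9 bonded to N3. C5 and C9 stand opposite each other across the ring. The alkyne `[CH:1]#[C:7]OC` carries its methoxy group on C7 and a hydrogen on C1. N8 and N3 leave the ring as `N#N`, and what stays is `CO[c:7]1[cH:5]cn[cH:9][cH:1]1`, with the methoxy group still on C7. In that drawn structure C5 is bonded to C7 and C9 to C1, and C7 and C1 are still neighbours.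

As drawn, from left to right, this step is a Diels-Alder reaction of a triazine or pyridazine with an alkyne in which dinitrogen leaves in the same kinetic step. From the saddle point the path followed at this level leads down to the aromatic ring and dinitrogen and passes the bicyclic adduct's geometry without stopping at a minimum.

Two conventions apply to what comes. The level is B3LYP-D3(BJ)/def2-SVP in the gas phase, the energies are given in electronic energy and a barrier is counted from the complex of the two partners, unless something else is named. Bond orders are Wiberg bond orders in the IAO basis.

On the new side the atoms to watch are C5, C7, C9 and C1, and on the old side the ring bonds to N8 and N3. 2% into the stretch of the path in which the bonds change, the electronic energy at B3LYP-D3(BJ)/def2-SVP in the gas phase stands at 18.9 kcal/mol above the complex of the two partners; C5-C7 is 2.48 Å long (bond order 0.09), C9-C1 is 2.48 Å long (0.09), C5-N8 is 1.34 Å long (1.43), N3-C9 is 1.35 Å long (1.39).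

Where on the way does the transition state lie? 15% of the stretch of the path in which the bonds change lies before the transition state. Judged by how far the bond changes have come at the transition state, 19% on average (under 40% early, over 60% late), the transition state is early; the per cent of the stretch says where it lies on the way, which is another measure. How high does the climb go to reach it? The calculation gives a barrier of 25.9 kcal/mol at B3LYP-D3(BJ)/def2-SVP in the gas phase, in electronic energy, above the complex of the two partners. Right beside it stands a barrier of 27.1 kcal/mol at ωB97M-V/def2-TZVP//B3LYP-D3(BJ)/def2-SVP in the gas phase, in electronic energy, above the complex of the two partners.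

At that saddle point, how do C5-C7 and C9-C1 stand against each other, and how do N3-C9 and C5-N8? C5-C7 and C9-C1 are about equally far along at the transition state, and N3-C9 and C5-N8 are about equally far along at the transition state.

Do the two new bonds move as a pair along the whole path, and the two old ones as well? Along the path C5-C7 and C9-C1 change together, and along the path C5-N8 and N3-C9 change together. And the two pairs, do they change at once or one after the other? Along the path C5-C7 changes before C5-N8, and along the path N3-C9 lags behind C9-C1. The path runs in two stages through a single transition state, with no minimum between them.

Where do the new pair and the old pair each reach the middle of their change? C5-C7 reaches half of its change at 28% of the stretch of the path in which the bonds change, and C9-C1 reaches half of its change at 28% of that stretch. For the old pair, C5-N8 reaches half of its change at 69% of that stretch, and N3-C9 reaches half of its change at 69% of that stretch.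

Now the ring atoms C5 and C9 again, each with its new partner and its old one. 100% into the stretch of the path in which the bonds change, the electronic energy at B3LYP-D3(BJ)/def2-SVP in the gas phase stands at 76.0 kcal/mol below the complex of the two partners; C5-C7 is 1.41 Å long (bond order 1.29), C9-C1 is 1.41 Å long (1.35), C5-N8 is 2.31 Å long (0.09), N3-C9 is 2.29 Å long (0.09). The path goes on beyond the point at 100% of that stretch: the energy there is still 30.2 kcal/mol above the minimum at the product end of the path. The step as drawn carries a -106.2 kcal/mol reaction energy at B3LYP-D3(BJ)/def2-SVP in the gas phase, in electronic energy, between the minima at the two ends of the path.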